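I read the drawing before anything else: `CC[C:3](/[CH:1]=[N:5]/c1ccc(C#N)cc1)=[N+:9]=[N-:8]>>CC[c:3]1[cH:1][n:5](-c2ccc(C#N)cc2)[n:8][n:9]1`. C3 carries the ethyl group and the diazo unit, with N9 bound to C3 and N8 at the end of that unit. C1 stands next to C3, bears one hydrogen and is double-bonded to N5. N5 carries the aryl ring, and that ring has a cyano group para to N5. As drawn, from left to right, this step is a ring closure of an alpha-diazoimine to a 1,2,3-triazole. N5-N8 is the new bond. C1-C3 gains double-bond character, and N5-C1 and C3-N9 drop to single bonds. The product has a five-membered ring, with the ethyl group and the aryl ring still in place.

Next question: how high is the barrier? From the structures one would expect the lone pair on N5 to attack N8. The forecaster reasoned that the conjugated chain held the two ends close. It reasoned that the transition state would already enjoy cyclic delocalization. The forecaster thought that the diazo end would act as a good electrophile and N5 as a reasonable nucleophile. The cyano group should pull density out of N5 and push the barrier up somewhat. For the reaction energy, the forecaster expected a step running downhill, with an aromatic ring gained and the diazo function lost. The electron-poor aryl ring should favor the open chain and temper that drive.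

I fix my yardstick now: energies are given in electronic energy at ωB97M-V/def2-TZVP//B3LYP-D3(BJ)/def2-SVP in the gas phase and a barrier is counted from the minimum at the reactant end of the path, unless something else is named. I start with the bare electronic energy. The closure has to pass a 9.4 kcal/mol barrier in electronic energy above the minimum at the reactant end of the path at ωB97M-V/def2-TZVP//B3LYP-D3(BJ)/def2-SVP in the gas phase. The blind forecast of 10.0 kcal/mol for the barrier in electronic energy above the minimum at the reactant end of the path at ωB97M-V/def2-TZVP//B3LYP-D3(BJ)/def2-SVP in the gas phase turned out 0.6 kcal/mol too high, which counts as a hit.

Now I walk through the other kinds of energy, one at a time. Zero-point energy is the vibrational energy that a molecule keeps even in its lowest state. With that term the closure faces a 9.1 kcal/mol barrier in electronic energy with zero-point energy above the minimum at the reactant end of the path at ωB97M-V/def2-TZVP//B3LYP-D3(BJ)/def2-SVP in the gas phase. Enthalpy is my next stop, and here I read an 8.5 kcal/mol barrier in enthalpy above the minimum at the reactant end of the path at ωB97M-V/def2-TZVP//B3LYP-D3(BJ)/def2-SVP in the gas phase. I move on to free energy and get a 9.7 kcal/mol barrier in free energy (harmonic, 1 atm) above the minimum at the reactant end of the path at ωB97M-V/def2-TZVP//B3LYP-D3(BJ)/def2-SVP in the gas phase. The low-mode treatment is the next switch, and it brings a 9.7 kcal/mol barrier in free energy (low modes after Grimme, 1 atm) above the minimum at the reactant end of the path at ωB97M-V/def2-TZVP//B3LYP-D3(BJ)/def2-SVP in the gas phase. The standard state is the last switch. For the harmonic case I write down a 9.7 kcal/mol barrier in free energy (harmonic, 1 M) above the minimum at the reactant end of the path at ωB97M-V/def2-TZVP//B3LYP-D3(BJ)/def2-SVP in the gas phase. For the Grimme case I write down a 9.7 kcal/mol barrier in free energy (low modes after Grimme, 1 M) above the minimum at the reactant end of the path at ωB97M-V/def2-TZVP//B3LYP-D3(BJ)/def2-SVP in the gas phase.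

Where does the step lead? The path ends with a reaction energy that comes to -18.6 kcal/mol in electronic energy between the minima at the two ends of the path at B3LYP-D3(BJ)/def2-SVP in the gas phase. The triazole also stands at a reaction energy that comes to -23.7 kcal/mol in electronic energy between the minima at the two ends of the path at ωB97M-V/def2-TZVP//B3LYP-D3(BJ)/def2-SVP in the gas phase. The blind forecast of -21.0 kcal/mol for the reaction energy in electronic energy between the minima at the two ends of the path at ωB97M-V/def2-TZVP//B3LYP-D3(BJ)/def2-SVP in the gas phase turned out 2.7 kcal/mol too high.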